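What could the forecaster see? The drawn structures of the step and the bonds that change, and not one number of the calculation.

The step as drawn is `CC(C)[N:7]=[N+:4]=[N-:9].CC(=O)[C:3](C)=[CH2:2]>>CC(=O)[C@@:3]1(C)[N:9]=[N:4][N:7](C(C)C)[CH2:2]1`. The step drawn here, read from left to right, is a 1,3-dipolar cycloaddition of an azide to an alkene. Partner A is `CC(C)[N:7]=[N+:4]=[N-:9]`, which bears N4, N7 and N9, and partner B is `[CH2:2]=[C:3](C)C(C)=O`, which bears C2 and C3.

Three nitrogens stand in a row in partner A: N7 carries the isopropyl group, N4 sits in the middle and N9 is the free end. In partner B, C2 is a methylene end, and C3 carries a methyl group and the acetyl group. N7-C2 and N9-C3 must form, so a ring of five atoms closes: C2, C3, N9, N4 and N7. The double bond C2-C3 drops to a single bond, and so does N7-N4.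

How long should the two new bonds be at the transition state? The forecaster reasoned that C2 was the electrophilic terminus of the conjugated enone. It expected N7 to reach C2 easily. The forecaster thought that the methyl and acetyl groups on C3 would hold N9 at a distance. It expected N9-C3 to stay longer than N7-C2 at the transition state.

Where should the transition state sit on the path? The forecaster judged that the bonds would still be long there. It expected the bending of the azide and the pyramidalisation of the alkene carbons to be only partway along. The forecaster concluded that the transition state would be central, between early and late.

How high should the barrier be? The forecaster reasoned that the substituted C3 would raise the cost. It thought that the conjugated acetyl group would give limited electronic help. It also expected a large entropic penalty for bringing two molecules together.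

Now to the calculation: how many stages does the path have? The path has a single stage, and the saddle point has a single imaginary frequency of 406i cm-1. N7-C2 makes up 53% of the stretching of the two forming bonds in the imaginary mode, and N9-C3 makes up 47% of the stretching of the two forming bonds in the imaginary mode.

What are the distances at that saddle point? The optimised structure has N7-C2 measuring 2.02 Å at the transition state. The forecast of 2.15 Å for N7-C2 was 0.13 Å too long, which counts as a hit. The same structure also has N9-C3 measuring 2.30 Å. The forecast of 2.35 Å for N9-C3 was 0.05 Å too long, which counts as a hit.

How far have the bonds come by then? Bond orders are Wiberg bond orders in the IAO basis and charges are IAO charges, at B3LYP-D3(BJ)/def2-SVP. The new bonds stand at N7-C2 with a bond order of 0.41 at the transition state and N9-C3 with a bond order of 0.27. Within the partners the calculation has N7-N4 with a bond order of 1.42, C2-C3 with a bond order of 1.47 and N4-N9 with a bond order of 2.14. N7-C2 has covered 42% of the way to its product bond order, and N9-C3 has covered 29% of the way to its product bond order. The two forming bonds have made 35% of their change in bond order on average, with a synchronicity of 0.81 at the transition state. The blind forecast that the transition state would be central does not hold: this is an early transition state. The ring then closes with N7-C2 measuring 1.46 Å at the product end of the path and N9-C3 measuring 1.50 Å.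

Which pair of frontier orbitals lies closer, and where does charge go? The gap from the HOMO of partner B to the LUMO of partner A at B3LYP-D3(BJ)/def2-SVP, 6.2 eV, is larger than the gap from the HOMO of partner A to the LUMO of partner B at B3LYP-D3(BJ)/def2-SVP, 5.4 eV. Partner A has given up 0.05 e of charge at the transition state, and partner B has taken up 0.05 e of charge at the transition state.

What remains is the energy. Unless something else is named, an energy here is a free energy (low modes after Grimme, 1 atm) at ωB97M-V/def2-TZVP on geometries from B3LYP-D3(BJ)/def2-SVP in the gas phase and a barrier is counted from the separated molecules. The step as a whole comes out with a reaction energy of -11.7 kcal/mol in free energy (low modes after Grimme, 1 atm) between the separate, relaxed molecules of the two sides at ωB97M-V/def2-TZVP//B3LYP-D3(BJ)/def2-SVP in the gas phase. The climb to the saddle point comes out as a barrier of 30.7 kcal/mol in free energy (low modes after Grimme, 1 atm) above the separated molecules at ωB97M-V/def2-TZVP//B3LYP-D3(BJ)/def2-SVP in the gas phase. The blind forecast of 31.0 kcal/mol for the barrier in free energy (low modes after Grimme, 1 atm) above the separated molecules at ωB97M-V/def2-TZVP//B3LYP-D3(BJ)/def2-SVP in the gas phase was 0.3 kcal/mol too high, which counts as a hit.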